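`[CH:2](CCc1ccccc1)Oc1ccc(cc1)Cl.[CH2:8]=[CH:9]C#N`

How far apart do C2 and C8 stand at the transition state of this step, and what does reaching it cost? Let us put the step on the board: `[CH:2](CCc1ccccc1)Oc1ccc(cc1)Cl.[CH2:8]=[CH:9]C#N>>c1c(Cl)ccc(O[C@@H:2](CCc2ccccc2)[CH2:8][CH:9]C#N)c1`.

The step is an addition of a carbon radical to an alkene with an acceptor group.

We begin with what the drawing gives us. Which groups sit on the reacting atoms? In the substrate, C2 is the radical carbon: it carries one hydrogen, an oxygen that leads to a chlorinated benzene ring, and a chain of two methylene groups that ends in a phenyl ring. In the acrylonitrile, C8 is the methylene end of the alkene and C9 bears the cyano group.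

Which bonds change? One bond forms, C2-C8, and nothing breaks. C8-C9 turns into a single bond. In the product, C9 is the radical carbon, right beside the cyano group, and C2 carries four different groups, with one configuration drawn.

Now we want lengths. What does the alkene bond measure in the reactant? We have C8-C9 measuring 1.33 Å at the start of the path. And how do the two carbons stand at the top of the climb? We find C2-C8 measuring 2.32 Å at the saddle, with C8-C9 at 1.36 Å in the transition structure. Completing the column of lengths, we write down C2-C8 at 1.54 Å at the path's end and C8-C9 at 1.49 Å in the path's last minimum.

What, then, is the price of that geometry? For the energies, the scale is gas-phase free energy (low modes after Grimme, 1 atm and 298 K), from the partners' complex. The origin of energies and coordinates is a neural network potential, OrbMol v2. The climb comes out as a barrier of 6.0 kcal/mol. And where does the step come to rest? On our board, the last entry is a reaction energy of -22.4 kcal/mol, between the minima at either end. The start is one located arrangement of the partners, in one conformer, which need not be the lowest. The potential was trained to match ωB97M-V in def2-TZVPD.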